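Take your seats, and look at one pair of molecules that can join in two ways. You start from the same two structures, `COc1ccc([C:1]#[N+:6][S-:5])cc1` and `C[C:4]1=[CH:3]C1`. Read the labels with me. In the first molecule a benzene ring with a methoxy group carries C1, C1 is triply bonded to N6, and N6 is bonded to S5. N6 carries the formal positive charge and S5 the formal negative one. The second molecule is a three-membered ring with a double bond between C3 and C4. C4 carries the methyl group and C3 carries a hydrogen.

What has to happen? C1 and S5 are the two ends of the chain, C3 and C4 are the two ends of the double bond, and each end of the chain must find a partner on the ring. That gives you the fork. On the methyl-bearing carbon at sulfur path, C1-C3 forms and S5-C4 forms, and you arrive at `COc1ccc([C:1]2=[N:6][S:5][C@@:4]3(C)C[C@@H:3]23)cc1`. On the methyl-bearing carbon at carbon path, C1-C4 forms and S5-C3 forms, and you arrive at `COc1ccc([C:1]2=[N:6][S:5][C@@H:3]3C[C@:4]23C)cc1`. The atoms are the same in both lists, with the partners swapped. On either path, the drawn triple bond C1-N6 becomes a double bond, and C3-C4 drops to a single bond. Each product, as drawn, has a five-membered ring fused to a three-membered ring. All of this you can read from the drawings alone.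

Now the open questions. How high is the barrier on each path? Where do the new bonds stand at each transition state? And how do the two products compare in energy?

Begin with the geometry. Where are the reacting atoms at the saddle point when sulfur goes to the methyl-bearing carbon? The optimised structure has lengths of 2.34 Å for C1-C3 and 2.85 Å for S5-C4 at the transition state of the methyl-bearing carbon at sulfur path. Now swap the partners, with C1 going to the methyl-bearing carbon and S5 going to C3. Here the saddle point has lengths of 2.39 Å for C1-C4 and 2.73 Å for S5-C3 at the transition state of the methyl-bearing carbon at carbon path. Keep those two pairs of distances in mind.

How high are these saddle points? The level is ωB97M-V/def2-TZVP//B3LYP-D3(BJ)/def2-SVP in the gas phase and the energies are given in electronic energy, unless something else is named; a barrier is counted from the separated molecules. Set the two paths side by side, and going from the methyl-bearing carbon at sulfur path to the methyl-bearing carbon at carbon path raises the barrier in electronic energy above the separated molecules at ωB97M-V/def2-TZVP//B3LYP-D3(BJ)/def2-SVP in the gas phase by 1.2 kcal/mol, from 6.0 kcal/mol to 7.2 kcal/mol. Which of the two does the calculation favour? The methyl-bearing carbon at sulfur path is favoured over the methyl-bearing carbon at carbon path, of the paths computed.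

Next, look inside the transition states. To talk about how far a bond has come, you need a measure, and the bond orders are of Wiberg's kind, in the IAO basis, at B3LYP-D3(BJ)/def2-SVP. How far along the way from the reactants to the product does each saddle point stand? The transition state is early in both paths. And how do the two paths compare in the bond-making done by then? The two paths are about the same in the mean share of their change in bond order that the two forming bonds have made and the synchronicity, all at the transition state.

Now take the methyl-bearing carbon at carbon path alone, with its two new bonds C1-C4 and S5-C3. Does one of them run ahead of the other? At the transition state of the methyl-bearing carbon at carbon path, S5-C3 and C1-C4 are about equally far along.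

What about the far side of the reaction? The two products share one ring skeleton and differ in the partner of the methyl-bearing carbon, which is sulfur in one and C1 in the other. The reaction energy in electronic energy between the separate, relaxed molecules of the two sides at ωB97M-V/def2-TZVP//B3LYP-D3(BJ)/def2-SVP in the gas phase on the methyl-bearing carbon at carbon path, -75.0 kcal/mol, is higher than that on the methyl-bearing carbon at sulfur path, -76.5 kcal/mol.

You have one pair of barriers still to see, taken from the calculation that produced the geometries. The barrier in electronic energy above the separated molecules at B3LYP-D3(BJ)/def2-SVP in the gas phase on the methyl-bearing carbon at carbon path, 3.3 kcal/mol, is higher than that on the methyl-bearing carbon at sulfur path, 2.0 kcal/mol.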